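Start with what sits around the reacting atoms in the drawing: `CC[C:6](CC#N)([CH2:2]C)[S@:4](C)=[O:7]>>CC/[C:6](CC#N)=[CH:2]/C.C[S:4][OH:7]`. You can see that C6 carries an ethyl group, a cyanomethyl group and the sulfur S4, and its fourth neighbour is C2. What is on C2? A methyl group and hydrogens, H2 among them. S4 holds a methyl group and the oxygen O7. Which bonds must change? H2-O7 forms, H2-C2 breaks and C6-S4 breaks, and C2-C6 rises to a double bond. On the right you have an alkene and a small molecule in which S4 and O7 stay joined and O7 carries the former H2.

The step drawn here, read from left to right, is a sulfoxide syn elimination.

What would you expect from these structures alone? The forecaster pictured one cyclic transfer of H2 with no ions involved. The forecaster reasoned that loosening C6-S4 should bring relief at the heavily substituted C6. It thought the cyano group one carbon away from C6 would add little. The alkene with its three substituents should lend the saddle point some benefit too. It expected a barrier somewhat below that of a simpler sulfoxide. And the whole step? The forecaster reasoned that reducing the strong sulfur-oxygen double bond would offset the new bonds. It expected a balance on the uphill side in electronic energy, and it thought relief at C6 and the new alkene would temper that.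

How high is the climb, then? Fix the ground rules: unless something else is named, barriers are counted from the reactant at its lowest located minimum and given in electronic energy, in the gas phase, at ωB97M-V/def2-TZVP//B3LYP-D3(BJ)/def2-SVP. The calculation gives a 34.1 kcal/mol barrier at ωB97M-V/def2-TZVP//B3LYP-D3(BJ)/def2-SVP in the gas phase, in electronic energy, above the reactant at its lowest located minimum. The blind forecast of 29.0 kcal/mol for the barrier in electronic energy above the reactant at its lowest located minimum at ωB97M-V/def2-TZVP//B3LYP-D3(BJ)/def2-SVP in the gas phase lies 5.1 kcal/mol under the calculated value.

From where do you count? The minimum at the reactant end of the path is a starting point of its own, and from there you have a 34.1 kcal/mol barrier at ωB97M-V/def2-TZVP//B3LYP-D3(BJ)/def2-SVP in the gas phase, in electronic energy, above the minimum at the reactant end of the path.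

Now hold the geometries still and change the level: the barrier in electronic energy above the reactant at its lowest located minimum in the gas phase, always with the saddle point and the minima on both sides as optimised at B3LYP-D3(BJ)/def2-SVP, comes to 21.9 kcal/mol at B3LYP-D3(BJ)/def2-SVP, 29.4 kcal/mol at M06-2X/6-311+G(d,p), 29.2 kcal/mol at ωB97X-D/6-311+G(d,p), 33.3 kcal/mol at ωB97X-D/def2-TZVP and 34.1 kcal/mol at ωB97M-V/def2-TZVP. And against the geometry's own level? In electronic energy in the gas phase, the change from B3LYP-D3(BJ)/def2-SVP to M06-2X/6-311+G(d,p)//B3LYP-D3(BJ)/def2-SVP raises the barrier, counted from the reactant at its lowest located minimum, by 7.5 kcal/mol. Next, in electronic energy in the gas phase, the change from B3LYP-D3(BJ)/def2-SVP to ωB97X-D/6-311+G(d,p)//B3LYP-D3(BJ)/def2-SVP raises the barrier, counted from the reactant at its lowest located minimum, by 7.3 kcal/mol. Finally, in electronic energy in the gas phase, the change from B3LYP-D3(BJ)/def2-SVP to ωB97X-D/def2-TZVP//B3LYP-D3(BJ)/def2-SVP raises the barrier, counted from the reactant at its lowest located minimum, by 11.4 kcal/mol.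

Where does the step lead? The path ends on a reaction energy of 8.4 kcal/mol at ωB97M-V/def2-TZVP//B3LYP-D3(BJ)/def2-SVP in the gas phase, in electronic energy, between the minima at the two ends of the path. The same path carries a reaction energy of 0.1 kcal/mol at B3LYP-D3(BJ)/def2-SVP in the gas phase, in electronic energy, between the minima at the two ends of the path. The two sides stand at a reaction energy of 15.1 kcal/mol at ωB97M-V/def2-TZVP//B3LYP-D3(BJ)/def2-SVP in the gas phase, in electronic energy, between the separate, relaxed molecules of the two sides. The blind forecast of 6.0 kcal/mol for the reaction energy in electronic energy between the separate, relaxed molecules of the two sides at ωB97M-V/def2-TZVP//B3LYP-D3(BJ)/def2-SVP in the gas phase lies 9.1 kcal/mol under the calculated value.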